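`CC(=O)OC[N+:6]([BH-:4](C)C)=[CH2:8]>>CC(=O)OC[N:6]([B:4](C)C)[CH3:8]`

`C[BH-:4](C)[N+:6](c1cccc(Cl)c1)=[CH2:8]>>C[B:4](C)[N:6](c1cccc(Cl)c1)[CH3:8]`

Taken from left to right as drawn, the one reaction is a hydride shift from boron to carbon in the Lewis adduct of a borane and an imine and so is the other.

The single change between the two reactions is the group on N6: an acetoxymethyl group in the acetoxymethyl member, a 3-chlorophenyl group in the 3-chlorophenyl member. On the left-hand side of each reaction, B4 holds H4 and is bonded to N6, and N6 is joined to the methylene carbon C8 by a double bond; the structure is drawn with a formal positive charge on N6 and a formal negative charge on B4. On the right-hand side stands a molecule with no formal charges, in which B4 is three-coordinate and C8, with the former H4 on it, is a methyl group on N6. The right-hand side has the new bond H4-C8, and B4-H4 is lost; C8-N6 drops to a single bond. The varied group is bonded directly to N6 on both sides, and N6 is an atom whose bonds change. In the acetoxymethyl member, a methylene carbon stands between N6 and the ester oxygen, and the carbonyl group lies beyond that oxygen. In the 3-chlorophenyl member, a ring carbon is bonded to N6, and the chlorine stands meta to that carbon.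

Which member has the lower, that is the more negative, reaction energy is said only for differences above 1.0 kcal/mol; a reaction energy is, for both members, the difference between the reactant and the product, each at its lowest located minimum, left-hand side subtracted from right-hand side; the same structures, those optimised in the gas phase, are used in both media; neither the kind of energy nor the level changes: each number is an electronic reaction energy at B3LYP-D3(BJ)/def2-SVP.

The acetoxymethyl member has a reaction energy of -39.8 kcal/mol in the gas phase, the 3-chlorophenyl member one of -37.9 kcal/mol: the acetoxymethyl member is lower in reaction energy by 1.9 kcal/mol.

The reaction energies in a conductor-like polarizable continuum model of toluene are -37.0 kcal/mol (the acetoxymethyl member) and -35.6 kcal/mol (the 3-chlorophenyl member): the acetoxymethyl member is lower in reaction energy by 1.4 kcal/mol.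

Run the 3-chlorophenyl member's reaction forwards and the acetoxymethyl member's backwards, on paper: the energy of that exchange is the 3-chlorophenyl member's reaction energy less the acetoxymethyl member's.

From the gas phase to the conductor-like model of toluene, +2.8 kcal/mol is the shift of the acetoxymethyl member's reaction energy and +2.3 kcal/mol that of the 3-chlorophenyl member's; with its sign, the difference is +1.9 kcal/mol before and +1.4 kcal/mol after the change, 0.5 kcal/mol apart.

Within the class (115 counted pairs from 80 reactions), the median shift of a reaction energy is 3.0 kcal/mol in size, the median change of a difference 0.4 kcal/mol; eight in ten differences change by 0.6 kcal/mol or less; ranking is possible in the gas phase for 79 pairs: in the conductor-like model of toluene the ranking comes out the same in 72, opposite in none, too close to call in 7; this pair is part of that count.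

Given a further pair from this class, the difference in the gas phase is kept as the estimate in the conductor-like model of toluene, with 0.6 kcal/mol either way covering eight cases out of ten; of the 79 ranked pairs the ranking survives in 72; for a single reaction energy the median shift is 3.0 kcal/mol, two times the difference's 0.4 kcal/mol or more; the counts compare one setting with the other and give no verdict on the continuum model.

In this pair the difference changes by 0.5 kcal/mol, within the rule's 0.6 kcal/mol; the ranking is the same both times: the acetoxymethyl member lies lower in the gas phase and in the conductor-like model of toluene.

How often such an estimate holds was counted on some computed cases of the class; for further cases it may hold less often.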